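Which bonds are made and broken in `N#C[C@H:5]1[C:6](=O)[CH:9]=[C:4]1c1ccccn1>>N#C/[CH:5]=[C:4](/c1ccccn1)[CH:9]=[C:6]=O`, and how high is the barrier of this step? As drawn, from left to right, this step is an electrocyclic ring opening of a cyclobutenone to a vinylketene.

The bond that has to be broken is C6-C5, and no pair of atoms that stands apart in the reactant has to be joined. What has to be made are two double bonds on links that already exist: C6-C9 rises to a double bond and C4-C5 rises to a double bond, while C9-C4 drops to a single bond.

The reactant is a four-membered ring of the carbon atoms C5, C6, C9 and C4. C6 is a carbonyl carbon: it bears the oxygen and is bonded to C5 and C9 in the ring. C9 bears one hydrogen and is joined to C4 by the ring double bond. C4 bears a pyridine ring, attached through the ring carbon next to nitrogen, and is joined to C5 by a single bond. C5 is the saturated ring atom: it bears the cyano group and one hydrogen, and it is a stereocentre as drawn. The cyano group and the pyridine ring keep all their bonds in this step.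

In the product the ring is open and the stereocentre at C5 is gone. C6 now bears two double bonds, to C9 and to its oxygen, at the end of an open chain. C5 now bears a double bond to C4, and across that double bond the cyano group is drawn on the same side as C9 and opposite the pyridine ring.

Counted from the minimum at the reactant end of the path: electronic energies, gas phase, geometries from B3LYP-D3(BJ)/def2-SVP throughout. -1.8 kcal/mol: by so much this step's barrier moves from B3LYP-D3(BJ)/def2-SVP, 21.8 kcal/mol, to B3LYP-D3(BJ)/def2-TZVP, 20.0 kcal/mol. Of its class 95 steps are computed alike: for them that move has a median of -1.4 kcal/mol, and eight of ten lie between -1.9 kcal/mol and -1.1 kcal/mol: this step lies inside that span. A next step of this class computed alike: its barrier at B3LYP-D3(BJ)/def2-SVP plus the class's median, give or take 0.5 kcal/mol, is what to expect at B3LYP-D3(BJ)/def2-TZVP: it held in eight of ten or more of these steps. For this step too the sum came within the allowance: 20.4 kcal/mol, 0.4 kcal/mol from its barrier at B3LYP-D3(BJ)/def2-TZVP; with nothing added the two barriers lie 1.8 kcal/mol apart; this step is itself among the 95 steps counted.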